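The drawing `CC(C)[C:8](/[CH:6]=[N:1]/C)=[CH:5]/[O:2][C:7](C)=O>>CC(C)/[C:8](=[CH:6]/[N:1](C)[C:7](C)=O)[CH:5]=[O:2]` places an acetyl group on O2 and a methyl group on N1. The step drawn here, read from left to right, is a 1,5-shift of an acyl group from oxygen to nitrogen. In the reactant, O2 joins C7, the carbonyl carbon of that acetyl group, to C5, a carbon with one hydrogen. C5 is double-bonded to C8, which carries an isopropyl group and has a single bond to C6. C6 bears one hydrogen and a double bond to N1, an imine nitrogen. The three carbons C6, C8 and C5 lie between N1 and O2. The acetyl carbon C7 passes from O2 to N1: N1-C7 forms and O2-C7 breaks. C5-O2 rises to a double bond and C6-C8 rises to a double bond, while N1-C6 drops to a single bond and C8-C5 drops to a single bond. The product has N1 as an amide nitrogen, carrying the methyl group, C6 and the acetyl group, and it has C5 as an aldehyde carbon. As its zero a barrier has the reactant at its lowest located minimum; every structure stays as optimised in the gas phase; a solvent model changes the energy alone; barriers are told in electronic energy, at B3LYP-D3(BJ)/def2-SVP. In the gas phase this step's barrier is 14.3 kcal/mol; in a conductor-like polarizable continuum model of toluene it is 12.7 kcal/mol; that makes a shift of -1.6 kcal/mol. Taking the 155 counted steps of the class together, the shifts centre on a median of -0.9 kcal/mol, with eight of ten inside -1.5 kcal/mol to -0.2 kcal/mol; this step is one of the counted; it lies below that span. Where a further step of this class comes in, take 0.9 kcal/mol off its barrier in the gas phase to estimate the one in the conductor-like model of toluene; the margin on that is 0.7 kcal/mol (so far does the span reach from its median); no error of a continuum model is in that margin, only the spread of the shift; with 0.7 kcal/mol of margin on 0.9 kcal/mol, eight cases of ten share the sign of the shift, while its size runs from -1.5 kcal/mol to -0.2 kcal/mol. This step's barrier by the rule is 14.3 kcal/mol less 0.9 kcal/mol, which is 13.4 kcal/mol; in the conductor-like model of toluene the calculation finds 12.7 kcal/mol, so that 0.7 kcal/mol lies between the two, inside the margin; without the 0.9 kcal/mol of the rule the gap is 1.6 kcal/mol; the margin goes by the span's longer side, so a step past the end that lies nearer the median may still be inside it.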